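The bonds to be made and broken are read from the reaction as drawn, `C[B:2](C)[CH3:9].[O:3]=[CH:8][OH:6]>>[CH4:9].C[B:2](C)[O:3][CH:8]=[O:6]`. B2-O3 and C9-H6 form; B2-C9 and H6-O6 break. In the same step, C8-O3 drops to a single bond and O6-C8 rises to a double bond. As drawn, from left to right, this step is a protonolysis of a carbon-boron bond by a carboxylic acid through a six-membered ring. At the saddle point the reacting atoms B2, O3, C8, O6, H6 and C9 form a ring of six atoms.

The saddle point and the minima on both sides were optimised at B3LYP-D3(BJ)/def2-SVP in gas phase, and every other level in this discussion is a single point on those structures. Two questions are open. How high does this saddle point stand above the starting molecules, and what reaction energy goes with the step? And how far do these numbers differ from level to level on the same structures?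

Barriers are counted from the separated molecules; unless something else is named they are given in electronic energy, in the gas phase, at B3LYP-D3(BJ)/def2-SVP. For the geometry's own level the calculation finds a 4.8 kcal/mol barrier in electronic energy above the separated molecules at B3LYP-D3(BJ)/def2-SVP in the gas phase. The step as a whole comes with a reaction energy of -29.3 kcal/mol in electronic energy between the separate, relaxed molecules of the two sides at B3LYP-D3(BJ)/def2-SVP in the gas phase.

What does each of the other levels give on these structures? The single points begin with one functional on two basis sets. On the first basis set the calculation returns a 9.1 kcal/mol barrier in electronic energy above the separated molecules at M06-2X/6-311+G(d,p)//B3LYP-D3(BJ)/def2-SVP in the gas phase, and the step comes with a reaction energy of -27.2 kcal/mol in electronic energy between the separate, relaxed molecules of the two sides at M06-2X/6-311+G(d,p)//B3LYP-D3(BJ)/def2-SVP in the gas phase. In electronic energy in the gas phase, the change from B3LYP-D3(BJ)/def2-SVP to M06-2X/6-311+G(d,p)//B3LYP-D3(BJ)/def2-SVP raises the barrier, counted from the separated molecules, by 4.3 kcal/mol. On the second basis set stand a 7.9 kcal/mol barrier in electronic energy above the separated molecules at M06-2X/def2-TZVP//B3LYP-D3(BJ)/def2-SVP in the gas phase and a reaction energy of -28.6 kcal/mol in electronic energy between the separate, relaxed molecules of the two sides at M06-2X/def2-TZVP//B3LYP-D3(BJ)/def2-SVP in the gas phase. In electronic energy in the gas phase, the change from B3LYP-D3(BJ)/def2-SVP to M06-2X/def2-TZVP//B3LYP-D3(BJ)/def2-SVP raises the barrier, counted from the separated molecules, by 3.1 kcal/mol.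

Two further functionals come next. One of them yields a 12.6 kcal/mol barrier in electronic energy above the separated molecules at ωB97X-D/6-311+G(d,p)//B3LYP-D3(BJ)/def2-SVP in the gas phase, with a reaction energy of -24.1 kcal/mol in electronic energy between the separate, relaxed molecules of the two sides at ωB97X-D/6-311+G(d,p)//B3LYP-D3(BJ)/def2-SVP in the gas phase for the step. In electronic energy in the gas phase, the change from B3LYP-D3(BJ)/def2-SVP to ωB97X-D/6-311+G(d,p)//B3LYP-D3(BJ)/def2-SVP raises the barrier, counted from the separated molecules, by 7.8 kcal/mol. The other one has an 8.7 kcal/mol barrier in electronic energy above the separated molecules at ωB97M-V/def2-TZVP//B3LYP-D3(BJ)/def2-SVP in the gas phase, along with a reaction energy of -27.0 kcal/mol in electronic energy between the separate, relaxed molecules of the two sides at ωB97M-V/def2-TZVP//B3LYP-D3(BJ)/def2-SVP in the gas phase. In electronic energy in the gas phase, the change from B3LYP-D3(BJ)/def2-SVP to ωB97M-V/def2-TZVP//B3LYP-D3(BJ)/def2-SVP raises the barrier, counted from the separated molecules, by 3.9 kcal/mol.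

And the level that keeps the basis set of the geometry's own? In electronic energy in the gas phase, the change from B3LYP-D3(BJ)/def2-SVP to PBE0-D3(BJ)/def2-SVP//B3LYP-D3(BJ)/def2-SVP lowers the barrier, counted from the separated molecules, by 3.4 kcal/mol. The step there comes with a reaction energy of -27.1 kcal/mol in electronic energy between the separate, relaxed molecules of the two sides at PBE0-D3(BJ)/def2-SVP//B3LYP-D3(BJ)/def2-SVP in the gas phase. The saddle point itself stands at a 1.4 kcal/mol barrier in electronic energy above the separated molecules at PBE0-D3(BJ)/def2-SVP//B3LYP-D3(BJ)/def2-SVP in the gas phase and at a 10.3 kcal/mol barrier in electronic energy above the complex of the two partners at PBE0-D3(BJ)/def2-SVP//B3LYP-D3(BJ)/def2-SVP in the gas phase. One caution: in a basis of this size each partner borrows the other's basis functions once the two are close, which lowers the complex and the transition state by a few kcal/mol against the separated molecules (basis-set superposition).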